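`C[CH2:5][OH:8].CC(C)OC[CH:2]=[O:9]>>C[CH:5]=[O:8].CC(C)OC[CH2:2][OH:9]`

`C[CH2:5][OH:8].C1COC(C[CH:2]=[O:9])O1>>C[CH:5]=[O:8].C1COC(C[CH2:2][OH:9])O1`

Read from left to right, both reactions drawn here are of one class: each is an uncatalysed transfer of two hydrogens from an alcohol to a carbonyl group.

The isopropoxy member and the 1,3-dioxolan-2-yl member share the same alcohol, ethanol, and the same reacting atoms. In ethanol, C5 is the carbon that carries the oxygen O8; C5 bears the hydrogen H5 and O8 bears the hydrogen H8. The partner in each case is an aldehyde, with C2 as its carbonyl carbon and O9 as its carbonyl oxygen. Two bonds form and two break. H5 leaves C5 and lands on C2, so H5-C5 breaks and H5-C2 forms. H8 leaves O8 and lands on O9, so O8-H8 breaks and H8-O9 forms. C5-O8 rises to a double bond and C2-O9 drops to a single bond. The two members part at the far side of the aldehyde. C2 is joined to a methylene carbon, and that methylene carries the changed group, so the group sits one atom away from C2 and on no atom that gains or loses a bond. In the isopropoxy member, the methylene is bonded to the oxygen of the isopropoxy group. In the 1,3-dioxolan-2-yl member, it is bonded to the ring carbon between the two oxygens of a five-membered ring. Ethanol ends as acetaldehyde in both, and each aldehyde ends as the primary alcohol with its group still in place.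

For either member a barrier is the height above the separated molecules; a gap is called only where it is larger than 1.0 kcal/mol; electronic energy and the gas phase hold for every barrier here; each structure is the one optimised at B3LYP-D3(BJ)/def2-SVP, whatever the level of its energy. At B3LYP/def2-SVP one finds a barrier of 20.8 kcal/mol for the isopropoxy member and of 21.9 kcal/mol for the 1,3-dioxolan-2-yl member; the gap is 1.1 kcal/mol, and the lower barrier is the isopropoxy member's. At B3LYP-D3(BJ)/def2-SVP, the isopropoxy member has a barrier of 16.9 kcal/mol and the 1,3-dioxolan-2-yl member one of 17.1 kcal/mol: the two lie 0.2 kcal/mol apart, too close to call. The isopropoxy member's barrier moves by -3.9 kcal/mol from B3LYP/def2-SVP to B3LYP-D3(BJ)/def2-SVP, the 1,3-dioxolan-2-yl member's by -4.8 kcal/mol; the gap, the 1,3-dioxolan-2-yl member's barrier less the isopropoxy member's, goes from +1.1 kcal/mol to +0.2 kcal/mol: a move of 0.9 kcal/mol. Among 250 counted pairs that 226 reactions of the class form, a barrier's move has a median size of 5.2 kcal/mol, a gap's move one of 0.6 kcal/mol, and eight of ten gaps move by no more than 1.2 kcal/mol; 144 of the pairs have a gap that is called at B3LYP/def2-SVP: at B3LYP-D3(BJ)/def2-SVP the order is kept in 111 of these, turned round in none and too close to call in 33; this pair is among those counted. When a further pair of the class is taken up, the gap at B3LYP-D3(BJ)/def2-SVP is estimated as the gap at B3LYP/def2-SVP, plus or minus 1.2 kcal/mol in eight cases of ten; a barrier by itself moves by 5.2 kcal/mol in the median, at least twice as far as a gap (0.6 kcal/mol); what is counted is how the change of level carries through a pair, not the error of either level. The gap of this pair moves by 0.9 kcal/mol, which lies within the 1.2 kcal/mol of eight in ten; the pair's order, called at B3LYP/def2-SVP, comes too close to call at B3LYP-D3(BJ)/def2-SVP.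

How often such an estimate holds was counted on some computed cases of the class; for further cases it may hold less often.

B3LYP-D3(BJ)/def2-SVP puts the barriers too low: on the same geometries ωB97M-V/def2-TZVP gives 25.6 kcal/mol for the isopropoxy member and 26.4 kcal/mol for the 1,3-dioxolan-2-yl member.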